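Look first at the step as drawn: `N#Cc1ccc([C:3]2=[CH:1][CH2:9][N:2]=[N:5][CH2:4]2)cc1>>N#Cc1ccc([C:3]([CH:1]=[CH2:9])=[CH2:4])cc1.[N:2]#[N:5]`. The ring has six atoms. C3 carries an aryl ring with a cyano group at its far end, and C3 is also joined to C1, which bears one hydrogen. C4 and C9 are methylene carbons, and each is bound to one nitrogen of the N5-N2 unit.

The step drawn here, read from left to right, is a retro-Diels-Alder loss of dinitrogen from a 3,6-dihydropyridazine to a diene.

What has to change? C9-N2 and C4-N5 break, C1-C3 drops to a single bond, C9-C1 and C3-C4 each rise to a double bond, and N5-N2 rises to a triple bond. The two nitrogens leave as dinitrogen.

What would you expect from the structures alone? The forecaster reasoned that the step should release energy because dinitrogen would be a superbly stable product and the open diene would gain conjugation. The forecaster argued that the two carbon-nitrogen bonds would have to stretch before the new pi systems could form, which should cost energy. It reasoned that the aryl group at C3 should ease the climb by stabilising the developing diene.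

So how high is the climb? Let us fix our terms: unless something else is named, an energy here is an electronic energy at ωB97M-V/def2-TZVP on geometries from B3LYP-D3(BJ)/def2-SVP in the gas phase, and a barrier is counted from the reactant at its lowest located minimum. The calculation finds a 12.6 kcal/mol barrier in electronic energy above the reactant at its lowest located minimum at ωB97M-V/def2-TZVP//B3LYP-D3(BJ)/def2-SVP in the gas phase. As for the height of the saddle point, the blind forecast of 30.0 kcal/mol for the barrier in electronic energy above the reactant at its lowest located minimum at ωB97M-V/def2-TZVP//B3LYP-D3(BJ)/def2-SVP in the gas phase lies 17.4 kcal/mol over the calculated value.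

And the overall balance of the step? For the two sides you get a reaction energy in electronic energy between the separate, relaxed molecules of the two sides at ωB97M-V/def2-TZVP//B3LYP-D3(BJ)/def2-SVP in the gas phase that comes to -35.6 kcal/mol. The blind forecast of -50.0 kcal/mol for the reaction energy in electronic energy between the separate, relaxed molecules of the two sides at ωB97M-V/def2-TZVP//B3LYP-D3(BJ)/def2-SVP in the gas phase lies 14.4 kcal/mol under the calculated value.

Now, which barrier do you quote? Start from the bare electronic value and move through the kinds of energy one at a time. Include the zero-point term and you arrive at a 10.8 kcal/mol barrier in electronic energy with zero-point energy above the reactant at its lowest located minimum at ωB97M-V/def2-TZVP//B3LYP-D3(BJ)/def2-SVP in the gas phase.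

What is the enthalpy of activation? It is the difference in heat content between the saddle point and the reactant, with zero-point and thermal energy included.

For this quantity, the calculation has a 10.9 kcal/mol barrier in enthalpy above the reactant at its lowest located minimum at ωB97M-V/def2-TZVP//B3LYP-D3(BJ)/def2-SVP in the gas phase. The next kind is free energy, where you meet a 10.7 kcal/mol barrier in free energy (harmonic, 1 atm) above the reactant at its lowest located minimum at ωB97M-V/def2-TZVP//B3LYP-D3(BJ)/def2-SVP in the gas phase. Treat the low modes differently and the entry becomes a 10.7 kcal/mol barrier in free energy (low modes after Grimme, 1 atm) above the reactant at its lowest located minimum at ωB97M-V/def2-TZVP//B3LYP-D3(BJ)/def2-SVP in the gas phase. Then change the standard state, and the harmonic treatment gives a 10.7 kcal/mol barrier in free energy (harmonic, 1 M) above the reactant at its lowest located minimum at ωB97M-V/def2-TZVP//B3LYP-D3(BJ)/def2-SVP in the gas phase. With the Grimme treatment, you have a 10.7 kcal/mol barrier in free energy (low modes after Grimme, 1 M) above the reactant at its lowest located minimum at ωB97M-V/def2-TZVP//B3LYP-D3(BJ)/def2-SVP in the gas phase.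

Finally, where does the count start? The minimum at the reactant end of the path is a starting point of its own, and from it you count a 12.6 kcal/mol barrier in electronic energy above the minimum at the reactant end of the path at ωB97M-V/def2-TZVP//B3LYP-D3(BJ)/def2-SVP in the gas phase.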